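`C=CC[N+:5](=[CH2:3])[O-:1].C/[CH:9]=[CH:2]/CO>>C=CC[N:5]1[CH2:3][C@H:9](C)[C@@H:2](CO)[O:1]1`

`C=CC[N+:5](=[CH2:3])[O-:1].C/[CH:9]=[CH:2]/C>>C=CC[N:5]1[CH2:3][C@@H:9](C)[C@H:2](C)[O:1]1`

One class holds both reactions shown: taken from left to right as drawn, either one is a 1,3-dipolar cycloaddition of a nitrone to an alkene.

One change separates the two structures: the group on C2 is hydroxymethyl in the hydroxymethyl member and methyl in the methyl member. Each left-hand side holds two molecules. One is the nitrone, with N5 double-bonded to the methylene carbon C3 and single-bonded to O1, an allyl group on N5, a formal plus charge on N5 and a formal minus charge on O1. The other is an alkene with its double bond between C9 and C2, a methyl group on C9 and the varied group on C2. Each right-hand side holds one neutral molecule with a five-membered ring running N5, C3, C9, C2, O1 and back to N5. Two bonds are new there: C3-C9 forms and O1-C2 forms. Two double bonds are gone: C3-N5 drops to a single bond and C9-C2 drops to a single bond. The formal charges are gone too. The varied group sits directly on C2, an atom whose bonds change: an alkene carbon on the left, the ring carbon bonded to O1 on the right. In the hydroxymethyl member, one carbon separates the hydroxyl oxygen from C2.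

A difference of 1.0 kcal/mol or less is too close to call; above that, the lower reaction energy is the more negative or less positive one; one definition serves both members: right-hand side less left-hand side, taken between the separate, relaxed molecules of the two sides; the same structures, those optimised in the gas phase, are used in both media; what is compared throughout is the electronic reaction energy at B3LYP-D3(BJ)/def2-SVP.

The hydroxymethyl member has a reaction energy of -37.2 kcal/mol in the gas phase, the methyl member one of -31.8 kcal/mol, so that the hydroxymethyl member lies 5.4 kcal/mol lower.

In a conductor-like polarizable continuum model of acetonitrile, -31.7 kcal/mol is computed as the reaction energy of the hydroxymethyl member, -29.1 kcal/mol as that of the methyl member; the hydroxymethyl member's reaction energy is the lower of the two, by 2.6 kcal/mol.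

The difference, the methyl member's reaction energy less the hydroxymethyl member's, is what a formal exchange would cost or give: the methyl member's reaction forwards together with the hydroxymethyl member's backwards.

The step from the gas phase to the conductor-like model of acetonitrile changes the reaction energy of the hydroxymethyl member by +5.5 kcal/mol and that of the methyl member by +2.7 kcal/mol: the difference goes from +5.4 kcal/mol to +2.6 kcal/mol, a change of 2.8 kcal/mol.

From 654 reactions of this class 542 pairs were formed and counted: this change of medium shifts a reaction energy by 4.0 kcal/mol and the difference within a pair by 0.7 kcal/mol, median sizes; in eight pairs out of ten the difference changes by at most 1.4 kcal/mol; a lower member is named in the gas phase in 389 pairs; in the conductor-like model of acetonitrile that member stays lower in 333, gives way in none, and the call is too close in 56; this pair was itself counted for the class.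

In the case of one more pair from this class, the difference in the conductor-like model of acetonitrile can be put equal to the one in the gas phase, a rule that is off by 1.4 kcal/mol or less eight times out of ten; the lower member stays the lower in 333 of 389 pairs that can be ranked; a difference changes by 0.7 kcal/mol in the median, a reaction energy on its own shifts by 4.0 kcal/mol: at least twice as much; agreement between the two settings is counted; the accuracy of the continuum model is a separate matter.

The rule, applied to this pair, misses by 2.8 kcal/mol, outside the 1.4 kcal/mol allowed; the hydroxymethyl member stays the lower member, in the gas phase and in the conductor-like model of acetonitrile.

How often such an estimate holds was counted on some computed cases of the class; for further cases it may hold less often.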